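Notes on one step, for later. The forecaster saw the structures, the bonds that change, the level and the medium. It saw no number of the calculation: no energy, no length, no bond order. The step as drawn is `F[C:2](=[CH2:9])[CH:3]=[O:6].CCS[CH:4]=[CH2:8]>>CCS[C@H:4]1[O:6][CH:3]=[C:2](F)[CH2:9][CH2:8]1`. The step drawn here, read from left to right, is a hetero-Diels-Alder reaction of a heterodiene with an alkene. Partner A is `[CH2:9]=[C:2](F)[CH:3]=[O:6]`, which bears C2, C3, O6 and C9, and partner B is `[CH2:8]=[CH:4]SCC`, which bears C4 and C8.

Reading the drawing, C9-C8 forms and O6-C4 forms, so two bonds close a six-membered ring made of O6, C3, C2, C9, C8 and C4. Around that ring C2-C3 rises to a double bond, while C3-O6, C9-C2 and C8-C4 each drops to a single bond. Fluorine stays on C2 and the ethylthio group stays on C4.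

The forecaster reasoned that the sulfur lone pair should push density onto C8 and make it the nucleophilic end of partner B. It also reasoned that the fluorine and the carbonyl should pull density away and leave C9 as the electrophilic end of partner A. The forecaster expected C8 to attack C9 first, and it expected C4 to carry positive character next to the sulfur and to reach O6 from a longer distance. The forecaster pictured a short C9-C8 contact at the transition state and a much longer O6-C4 contact. For the barrier it thought that the pull of the fluorine should help the reaction along, but it also thought that separated charge with nothing around it should keep the barrier from being very low. The forecaster concluded that the transition state should be early because the ring would be far from closed.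

Now the calculation. The transition state is exo, and its reacting atoms form a ring of six atoms. This saddle point comes with a single imaginary frequency of 458i cm-1. The optimised structure has a C9-C8 distance of 1.93 Å at the transition state. The forecast of 2.05 Å for C9-C8 turned out 0.12 Å too long, which counts as a hit. The other contact stands at an O6-C4 distance of 2.54 Å. The forecast of 2.65 Å for O6-C4 turned out 0.11 Å too long, which counts as a hit. For scale, the path ends with a C9-C8 distance of 1.54 Å at the product end of the path and an O6-C4 distance of 1.42 Å.

How far have the two new bonds come at the saddle point? A note on terms: the bond orders are of Wiberg's kind, in the IAO basis and the charges are IAO charges, at B3LYP-D3(BJ)/def2-SVP. The structure shows C9-C8 with a bond order of 0.54 at the transition state and O6-C4 with a bond order of 0.16. Put as progress, C9-C8 has covered 54% of the way to its product bond order, and O6-C4 has covered 16% of the way to its product bond order. On average the two forming bonds stand at 35% of their change in bond order. The blind forecast that the transition state would be early holds: the saddle point is early. Along the path the bonds change in one stage, and along the path O6-C4 lags behind C9-C8. The step has a synchronicity of 0.46 at the transition state. Looking at the motion over the saddle point, of the stretching of the two forming bonds in the imaginary mode, C9-C8 makes up 93%, and of the stretching of the two forming bonds in the imaginary mode, O6-C4 makes up 7%.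

The bonds already present also deserve a line. The chain of partner A has C2-C3 with a bond order of 1.28 at the transition state, C9-C2 with a bond order of 1.34 and C3-O6 with a bond order of 1.58. Partner B has C8-C4 with a bond order of 1.41.

Next, the orbitals of the separate partners. The gap from the HOMO of partner B to the LUMO of partner A at B3LYP-D3(BJ)/def2-SVP, 3.5 eV, is smaller than the gap from the HOMO of partner A to the LUMO of partner B at B3LYP-D3(BJ)/def2-SVP, 7.7 eV.

Energies come last in these notes, and the convention goes down once: energies are given in electronic energy at ωB97M-V/def2-TZVP//B3LYP-D3(BJ)/def2-SVP in the gas phase and a barrier is counted from the complex of the two partners, unless something else is named. Bending the partners into their saddle-point shapes has a price, and the electronic distortion energy of partner B at B3LYP-D3(BJ)/def2-SVP in the gas phase, 9.4 kcal/mol, is smaller than that of partner A, 16.7 kcal/mol. Against that cost stands an electronic interaction energy of -15.4 kcal/mol between the two distorted partners at the transition state at B3LYP-D3(BJ)/def2-SVP in the gas phase. Across the whole step the calculation has a -26.7 kcal/mol reaction energy between the minima at the two ends of the path, in electronic energy at ωB97M-V/def2-TZVP//B3LYP-D3(BJ)/def2-SVP in the gas phase. Counted from the separated molecules, the climb is a barrier that comes to 10.8 kcal/mol above the separated molecules, in electronic energy at B3LYP-D3(BJ)/def2-SVP in the gas phase. Counted from the complex, the step has a barrier that comes to 24.8 kcal/mol above the complex of the two partners, in electronic energy at ωB97M-V/def2-TZVP//B3LYP-D3(BJ)/def2-SVP in the gas phase. The blind forecast of 17.5 kcal/mol for the barrier in electronic energy above the complex of the two partners at ωB97M-V/def2-TZVP//B3LYP-D3(BJ)/def2-SVP in the gas phase turned out 7.3 kcal/mol too low.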